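`CC(C)[C:4]1=[CH:2][CH2:6][C:9](=O)[O:7][C@H:1]1C`

The isopropyl group sits on C4 and the methyl group on C1 in the reaction as drawn, `CC(C)[C:4]1=[CH:2][CH2:6][C:9](=O)[O:7][C@H:1]1C>>CC(C)/[C:4]([CH:2]=[CH2:6])=[CH:1]\C.O=[C:9]=[O:7]`. The reactant is a six-membered ring that holds one oxygen atom and one carbonyl group. Going round the ring from the isopropyl-bearing carbon, C4 is doubly bonded to C2, C2 is joined to the methylene carbon C6, C6 is joined to the carbonyl carbon C9, C9 is joined to the ring oxygen O7, and O7 is joined to C1, which closes the ring back to C4. The methyl group stands on a carbon bonded to oxygen, and the isopropyl group stands on a doubly bonded carbon right beside it. C2 bears one hydrogen, and C6 bears two hydrogens and no other group.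

On the right of the arrow stand a chain of four carbons, C6, C2, C4 and C1, and carbon dioxide, which holds C9, O7 and the carbonyl oxygen. Reading the two sides against each other, two bonds break: C6-C9 and C1-O7. C2-C4 drops to a single bond. C6-C2 and C4-C1 each rise to a double bond, and O7-C9 rises to a double bond as well.

As drawn, from left to right, this step is a retro-hetero-Diels-Alder loss of carbon dioxide from a 3,6-dihydro-2-pyranone to a diene.

The forecaster reasoned that electrons would move around a closed cycle, and it expected a single transition state with no intermediate. It argued that the two breaking bonds should not go in step. The forecaster reasoned that loosening C1-O7 first would build carboxylate character on O7 and allyl cation character across C1, C4 and C2. It expected the methyl group on C1 and the isopropyl group on C4 to help carry that polarization. Breaking C6-C9 first would put charge on a bare methylene carbon, and the forecaster judged that far less favorable. It expected C1-O7 to be long while C6-C9 was still largely intact. The forecaster reasoned that a large amount of bond breaking would have to be paid for before carbon dioxide and the conjugated diene gave anything back, and it expected that cost to set the barrier. It reasoned that the strong bonds of carbon dioxide should balance the loss of the two sigma bonds, and it concluded that the transition state should sit near the middle of the path.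

The calculation can now be followed from the reactant end. Barriers are counted from the minimum at the reactant end of the path; unless something else is named they are given in electronic energy, in the gas phase, at B3LYP-D3(BJ)/def2-SVP. By bond order is meant the Wiberg bond order in the IAO basis. The two bonds to watch are the ones that break, C6-C9 at the carbonyl carbon and C1-O7 at the methyl-bearing carbon. 4% into the stretch of the path in which the bonds change, the electronic energy at B3LYP-D3(BJ)/def2-SVP in the gas phase stands at 14.3 kcal/mol above the minimum at the reactant end of the path; C6-C9 is 1.53 Å long (bond order 0.94), C1-O7 is 1.62 Å long (0.81).

Where does the transition state lie? The transition state comes at 53% of the stretch of the path in which the bonds change. What do the two breaking bonds look like at that point? 53% into the stretch of the path in which the bonds change, the electronic energy at B3LYP-D3(BJ)/def2-SVP in the gas phase stands at 36.9 kcal/mol above the minimum at the reactant end of the path; C6-C9 is 1.75 Å long (bond order 0.63), C1-O7 is 2.22 Å long (0.25). On the location of the saddle point, the blind forecast that the transition state would be central holds: judged by how far the bond changes have come, the transition state is central. How high is the climb to it? The calculation gives a barrier in electronic energy above the minimum at the reactant end of the path at B3LYP-D3(BJ)/def2-SVP in the gas phase that comes to 36.9 kcal/mol, alongside a barrier in electronic energy above the minimum at the reactant end of the path at ωB97M-V/def2-TZVP//B3LYP-D3(BJ)/def2-SVP in the gas phase that comes to 43.0 kcal/mol. The blind forecast of 44.0 kcal/mol for the barrier in electronic energy above the minimum at the reactant end of the path at B3LYP-D3(BJ)/def2-SVP in the gas phase was 7.1 kcal/mol too high.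

Do the two bonds change together or one after the other? C1-O7 reaches half of its change at 39% of the stretch of the path in which the bonds change, and C6-C9 reaches half of its change at 62% of that stretch. C1-O7 is further along than C6-C9 at the transition state. For the sequence, the blind forecast that C1-O7 would change before C6-C9 along the path holds: along the path C6-C9 lags behind C1-O7. The forecast that the path would run in one stage holds: the path runs in one stage.

Past the saddle point, the same two bonds remain the ones to look at. 76% into the stretch of the path in which the bonds change, the electronic energy at B3LYP-D3(BJ)/def2-SVP in the gas phase stands at 29.9 kcal/mol above the minimum at the reactant end of the path; C6-C9 is 2.07 Å long (bond order 0.26), C1-O7 is 2.38 Å long (0.07). The point at 76% of that stretch is not the path's end: its energy stands 27.3 kcal/mol above the minimum at the product end of the path. The step has a reaction energy in electronic energy between the minima at the two ends of the path at B3LYP-D3(BJ)/def2-SVP in the gas phase that comes to 2.6 kcal/mol.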